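As drawn, the azomethine ylide `CC/[CH:4]=[N+:9](/C)[CH2-:7]` carries an ethyl group on C4 and a methyl group on N9, and C7 is a plain methylene end. The alkyne partner `OC[C:6]#[CH:1]` has a hydrogen on C1 and the hydroxymethyl group on C6. The whole change for this member is `CC/[CH:4]=[N+:9](/C)[CH2-:7].OC[C:6]#[CH:1]>>CC[C@@H:4]1[N:9](C)[CH2:7][C:6](CO)=[CH:1]1`. Two bonds form, C4-C1 and C7-C6, and the reacting atoms make a ring of five at the transition state. In the product C4-N9 is drawn as a single bond and C1-C6 as a double bond.

The ylide is the same in all four members, and the alkyne differs in one place: the group on C6, which sits directly on a reacting atom. The hydroxymethyl and 3-pyridyl groups reach C6 through carbon, the methylthio group in `[CH:1]#[C:6]SC` through sulfur, and the methoxy group in `[CH:1]#[C:6]OC` through oxygen. In the hydroxymethyl group a saturated carbon stands between C6 and the oxygen. In `[CH:1]#[C:6]c1cccnc1` C6 is bonded directly to a ring of six atoms that holds one nitrogen.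

From the structures one would expect the barrier to depend mainly on how readily the alkyne could take up electron density from the ylide. A blind forecaster reasoned that the barrier would follow this ability. The forecaster expected the 3-pyridyl group to give the lowest barrier, since an electron-poor ring conjugated with the alkyne should lower its accepting orbital and spread the developing charge. The methylthio member was expected to come second, because the sulfur lone pair should conjugate only weakly and sulfur should help with adjacent electron deficiency. The forecaster judged that the saturated hydroxymethyl group would leave the alkyne unactivated and place that member third. The methoxy member was expected to stand highest, because strong donation from the oxygen lone pair should raise the accepting orbital and make a poor match with the ylide.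

For what comes next, read every energy as electronic energy at ωB97M-V/def2-TZVP on geometries from B3LYP-D3(BJ)/def2-SVP in the gas phase unless the sentence names something else, and every barrier as measured from the separated molecules. The blind forecast that the barriers would rise in the order the 3-pyridyl member, the methylthio member, the hydroxymethyl member and the methoxy member does not hold: in rising order of the barrier in electronic energy above the separated molecules at ωB97M-V/def2-TZVP//B3LYP-D3(BJ)/def2-SVP in the gas phase: the methylthio member, -1.9 kcal/mol; the hydroxymethyl member, -0.3 kcal/mol; the 3-pyridyl member, 1.1 kcal/mol, and the methoxy member, 1.1 kcal/mol, about the same. The members span a range of 3.0 kcal/mol between the lowest and the highest value of the barrier in electronic energy above the separated molecules at ωB97M-V/def2-TZVP//B3LYP-D3(BJ)/def2-SVP in the gas phase in the series.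

Closing the ring also has an energy of its own for each member. In rising order of the reaction energy in electronic energy between the separate, relaxed molecules of the two sides at ωB97M-V/def2-TZVP//B3LYP-D3(BJ)/def2-SVP in the gas phase: the methoxy member, -96.5 kcal/mol; the hydroxymethyl member, -87.6 kcal/mol, and the methylthio member, -87.5 kcal/mol, and the 3-pyridyl member, -86.6 kcal/mol, about the same.

The next question concerns the bonds themselves. By bond order is meant the Wiberg bond order in the IAO basis, at B3LYP-D3(BJ)/def2-SVP. The transition state is early in all four members. C4-C1 has made 17% of its change in bond order at the transition state of the hydroxymethyl member, and C7-C6 has made 16% of its change in bond order. At the transition state of the hydroxymethyl member, C4-C1 and C7-C6 are about equally far along. With sulfur as the atom on C6, C4-C1 has made 16% of its change in bond order at the transition state of the methylthio member, and C7-C6 has made 12% of its change in bond order. With the ring of six atoms on C6, C4-C1 has made 19% of its change in bond order at the transition state of the 3-pyridyl member, and C7-C6 has made 12% of its change in bond order. With oxygen on C6, C4-C1 has made 12% of its change in bond order at the transition state of the methoxy member, and C7-C6 has made 17% of its change in bond order. C7-C6 and C4-C1 are about equally far along at the transition state of the methoxy member.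

A further quantity is how evenly the two new bonds change across the series. In rising order of the synchronicity at the transition state: the 3-pyridyl member, 0.77; the methoxy member, 0.85, and the methylthio member, 0.88, about the same; the hydroxymethyl member, 0.97.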